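Notes to self on this pair.

`CCC(=O)c1cccc[c:4]1[O:2][C:3](C)=[S:6]>>CCC(=O)c1cccc[c:4]1[S:6][C:3](C)=[O:2]`

`C[C:3](=[S:6])[O:2][c:4]1ccccc1Oc1ccccc1>>C[C:3]([S:6][c:4]1ccccc1Oc1ccccc1)=[O:2]`

Each of the two reactions drawn here, read from left to right, is a 1,3 shift of an aryl group from oxygen to sulfur in O-aryl thiono compounds.

The single change between the two structures is one ring substituent: the propanoyl member carries a propanoyl group where the phenoxy member carries a phenoxy group. That substituent stands on the ring carbon directly next to C4, in both members. This ring carbon has no label and gains or loses no bond, so the changed group sits next to a reacting atom, and on none itself. In the propanoyl member, that ring carbon is bonded to a ketone carbon, which bears a doubly bonded oxygen and an ethyl chain. In the phenoxy member, it is bonded to an ether oxygen, which links on to a second benzene ring.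

The reacting part is identical in both. Each reactant is a benzene ring with O2 on C4; O2 is singly bonded to C3, and C3 carries a methyl group and a double bond to S6. C4-S6 forms and C4-O2 breaks, in the same step. O2-C3 rises to a double bond, and C3-S6 drops to a single bond. Each product has S6 on C4, and C3 now carries the methyl group, a single bond to S6 and a double bond to O2. The ring substituent is untouched in both products.

A gap is called only where it is larger than 1.0 kcal/mol; no structure is optimised anew in the solvent model: the geometries are the gas-phase ones; the two barriers have the same kind of zero: the reactant at its lowest located minimum; the barriers are given in electronic energy, all of them at B3LYP-D3(BJ)/def2-SVP.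

In the gas phase the barrier is 40.3 kcal/mol for the propanoyl member and 41.9 kcal/mol for the phenoxy member: the propanoyl member has the lower barrier, by 1.6 kcal/mol.

For the propanoyl member the barrier in a conductor-like polarizable continuum model of toluene is 40.4 kcal/mol, for the phenoxy member it is 42.0 kcal/mol; the gap is 1.6 kcal/mol, and the lower barrier is the propanoyl member's.

The barriers move by +0.1 kcal/mol for the propanoyl member and by +0.1 kcal/mol for the phenoxy member between the gas phase and the conductor-like model of toluene; the gap, the phenoxy member's barrier less the propanoyl member's, stays at +1.6 kcal/mol: unchanged to the tenth.

Over 43 counted pairs, made of 48 reactions of this class, the same change of medium moves a barrier by 0.1 kcal/mol in the median and a pair's gap by 0.1 kcal/mol, sizes without sign; eight of ten gaps move by 0.2 kcal/mol or less; the order that is called in the gas phase, in 13 pairs, stands in the conductor-like model of toluene in 13, is turned round in none and is too close to call in none; this pair is among those counted.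

With a further pair of the class in view, the estimate of the gap in the conductor-like model of toluene is the gap in the gas phase, to within 0.2 kcal/mol in eight cases of ten; the barriers themselves move no further in this class: 0.1 kcal/mol in the median against 0.1 kcal/mol; how true the continuum model is lies outside these numbers.

Here the gap moves by 0.0 kcal/mol, which is within the allowance of 0.2 kcal/mol; and the order stands: the lower barrier is the propanoyl member's in the gas phase and in the conductor-like model of toluene.

How often such an estimate holds was counted on some computed cases of the class; for further cases it may hold less often.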